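The path starts at the reactant end, before any bond has started to change. Two molecules stand there, not yet joined by any bond, and the scheme carries them over into one ring: `Fc1ccc([C:2]#[N+:3][CH2-:9])cc1.CC(=O)[C:1]#[CH:7]>>CC(=O)[C:1]1=[CH:7][CH2:9][N:3]=[C:2]1c1ccc(F)cc1`. The step drawn here, read from left to right, is a 1,3-dipolar cycloaddition of a nitrile ylide to an alkyne.

One reactant, `[CH2-:9][N+:3]#[C:2]c1ccc(F)cc1`, holds a linear-drawn chain of three heavy atoms: C2, N3 and C9. C2 is triply bonded to N3 and carries a para-fluorophenyl ring, with the fluorine atom on the ring carbon opposite the point of attachment. N3 bears a formal positive charge and has no substituent beyond its two chain neighbours. C9 is a methylene carbon with two hydrogens, and it bears a formal negative charge.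

The other reactant, `[CH:7]#[C:1]C(C)=O`, is a terminal alkyne that is also a ketone. C1 and C7 are triply bonded to each other. C7 carries one hydrogen. C1 carries an acetyl group, whose carbonyl carbon is bonded directly to C1 and whose methyl group closes the chain.

Two bonds form in this step. C2-C1 is a new bond, and it joins the aryl-bearing carbon of the one reactant to the acetyl-bearing carbon of the other. C9-C7 is the other new bond, and it joins the methylene carbon to the alkyne carbon with the hydrogen. No bond breaks outright. C1-C7 goes from the triple bond of the alkyne to a double bond. C9-N3 is drawn as a single bond in the reactant and in the product.

The product, `CC(=O)[C:1]1=[CH:7][CH2:9][N:3]=[C:2]1c1ccc(F)cc1`, is neutral as drawn, and it holds a five-membered ring with one nitrogen atom. Walking round that ring leads from C1 to C7, on to C9 and N3, then to C2 and back to C1. N3 is now doubly bonded to the carbon that bears the aryl ring. C9 keeps its two hydrogens and stands between N3 and C7. C7 keeps its hydrogen, and C1 keeps its acetyl group. The acetyl group and the para-fluorophenyl ring therefore sit on neighbouring ring atoms, C1 and C2.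

Counted from the complex of the two partners, the energies are electronic, at B3LYP-D3(BJ)/def2-SVP in the gas phase; how far a bond has come is measured by the share made of its change in Wiberg bond order from end to end of the path. 3.8 kcal/mol is the barrier, -85.1 kcal/mol the reaction energy. The saddle point in numbers: C2-C1 2.65 Å (bond order 0.11) and C9-C7 2.35 Å (bond order 0.25). At the saddle point the two forming bonds have come 16% of their way on the mean; its class, 46 steps computed alike, has a median of 16%, with eight of ten from 14% to 20%: this step lies inside that span. Cut in two at their median reaction energy, -91.5 kcal/mol, these steps part so: the more downhill half has its saddle points at a median of 16%, the other half at 17%: in this class the two halves do not part clearly; this step is of the less downhill half. Its class beside two others computed alike, in the order of their median reaction energies; each gives that median and the median of how far the bonds have come at the saddle points: this step's class, 46 steps: -91.5 kcal/mol, 16%; a six-electron ring closure of a dienylketene to a cyclohexa-2,4-dienone, 94 steps: -28.2 kcal/mol, 28%; an ester pyrolysis (syn elimination of an acid from a carboxylic or carbonic ester), 54 steps: +9.6 kcal/mol, 53%.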